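At the reactant end of the path every bond still stands as drawn on the left of `C/[N+:1]([CH2-:9])=[CH:3]\C#N.COC[CH:5]=[CH2:4]>>COC[C@H:5]1[C@@H:3](C#N)[N:1](C)[CH2:9][CH2:4]1`.

The step drawn here, read from left to right, is a 1,3-dipolar cycloaddition of an azomethine ylide to an alkene.

In the azomethine ylide, N1 carries the formal positive charge and three groups: a methyl group, the methylene end C9 with its formal negative charge, and C3, which is bound to N1 by a double bond. C3 also bears the cyano group and one hydrogen. Read along the chain, C9, N1 and C3 make up the three-atom unit of the ylide. In the alkene a double bond joins C5 and C4. C5 bears the methoxymethyl group and one hydrogen, and C4 is a methylene end.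

Two bonds form, C3-C5 and C9-C4, and C5-C4 and N1-C3 each drop to a single bond. The product as drawn holds a five-membered ring with one nitrogen in it. Walking round that ring from N1, one meets C3, C5, C4 and C9, and then N1 again. No hydrogen moves: C3 and C5 each keep one, and C9 and C4 each keep two. C3 keeps the cyano group, C5 keeps the methoxymethyl group, and N1 keeps its methyl group. Both C3 and C5 are drawn with a defined configuration in the product.

For the numbers along the path, the level is B3LYP-D3(BJ)/def2-SVP in the gas phase, the energies are given in electronic energy and a barrier is counted from the complex of the two partners, unless something else is named. In the same way, bond orders are Wiberg bond orders in the IAO basis and charges are IAO charges. The atoms to look at are C3 facing C5 and C9 facing C4: at 26% of the stretch of the path in which the bonds change, the electronic energy at B3LYP-D3(BJ)/def2-SVP in the gas phase is 4.9 kcal/mol above the complex of the two partners, with C3-C5 at 2.64 Å (bond order 0.14), C9-C4 at 2.46 Å (0.19).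

Where does the transition state lie? 38% of the stretch of the path in which the bonds change lies before the transition state.

How high is the transition state? The climb comes out as a 6.0 kcal/mol barrier at B3LYP-D3(BJ)/def2-SVP in the gas phase, in electronic energy, above the complex of the two partners, and beside it stands an 8.0 kcal/mol barrier at ωB97M-V/def2-TZVP//B3LYP-D3(BJ)/def2-SVP in the gas phase, in electronic energy, above the complex of the two partners.

How far have the two forming bonds come at that saddle point? Early or late is judged here by the bond orders: on average the two forming bonds have come 28% of their way at the transition state (early under 40%, late over 60%), which makes it early; the place on the way, in per cent of the stretch, is a second measure.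

Along the path the bonds change in one stage.

Then look again at C3-C5 and C9-C4: at 74% of the stretch of the path in which the bonds change, the electronic energy at B3LYP-D3(BJ)/def2-SVP in the gas phase is 13.8 kcal/mol below the complex of the two partners, with C3-C5 at 2.14 Å (bond order 0.63), C9-C4 at 1.78 Å (0.85).

At 74% of that stretch the path is not yet at its end: the energy there lies 30.9 kcal/mol above the minimum at the product end of the path. For the whole step the calculation gives a reaction energy of -44.7 kcal/mol at B3LYP-D3(BJ)/def2-SVP in the gas phase, in electronic energy, between the minima at the two ends of the path. B3LYP-D3(BJ)/def2-SVP puts this step's reaction energy too high: on the same geometries ωB97M-V/def2-TZVP gives -54.1 kcal/mol.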